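In `O=[C:8]1[CH:2]=[C:6](c2ncco2)[C@@H:3]1Cl>>O=[C:8]=[CH:2]/[C:6](c1ncco1)=[CH:3]/Cl`, the bonds that have to change are C8-C3, C8-C2, C6-C3 and C2-C6. The four-membered ring of the reactant holds C8, C2, C6 and C3, with the carbonyl oxygen on C8, the chlorine on C3 and the five-membered heterocycle on C6. C8-C3 breaks, and the ring is open in the product. C8-C2 rises to a double bond, so C8 carries two double bonds in the product, one to oxygen and one to C2. C6-C3 also rises to a double bond, and C2-C6 drops to a single bond. No pair of atoms that is unbonded in the reactant becomes bonded. As drawn, from left to right, this step is an electrocyclic ring opening of a cyclobutenone to a vinylketene.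

The saddle point and the minima on both sides were optimised at B3LYP-D3(BJ)/def2-SVP, and each other level named below is a single-point energy on those geometries. Two questions are open. How high is the barrier at each level, and on which side of zero does the reaction energy lie? For the energies, what follows is electronic energy at B3LYP-D3(BJ)/def2-SVP in the gas phase wherever nothing else is named, with each barrier counted from the reactant at its lowest located minimum. On the geometry's own level, this ring opening has a barrier of 22.7 kcal/mol in electronic energy above the reactant at its lowest located minimum at B3LYP-D3(BJ)/def2-SVP in the gas phase. Between its two sides the calculation finds a reaction energy of -1.3 kcal/mol in electronic energy between the separate, relaxed molecules of the two sides at B3LYP-D3(BJ)/def2-SVP in the gas phase.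

The next level keeps the basis set of the optimisation. With it, the ring opening has a barrier of 23.2 kcal/mol in electronic energy above the reactant at its lowest located minimum at B3LYP/def2-SVP//B3LYP-D3(BJ)/def2-SVP in the gas phase. The two sides are then separated by a reaction energy of -0.6 kcal/mol in electronic energy between the separate, relaxed molecules of the two sides at B3LYP/def2-SVP//B3LYP-D3(BJ)/def2-SVP in the gas phase. Set against the geometry's own level, in electronic energy in the gas phase, the change from B3LYP-D3(BJ)/def2-SVP to B3LYP/def2-SVP//B3LYP-D3(BJ)/def2-SVP moves the barrier, counted from the reactant at its lowest located minimum, by 0.5 kcal/mol, which counts as about the same.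

The remaining level differs in both functional and basis set. Here the same saddle point stands at a barrier of 25.8 kcal/mol in electronic energy above the reactant at its lowest located minimum at M06-2X/6-311+G(d,p)//B3LYP-D3(BJ)/def2-SVP in the gas phase. For the two sides, the single points yield a reaction energy of 0.2 kcal/mol in electronic energy between the separate, relaxed molecules of the two sides at M06-2X/6-311+G(d,p)//B3LYP-D3(BJ)/def2-SVP in the gas phase. Set against the geometry's own level once again, in electronic energy in the gas phase, the change from B3LYP-D3(BJ)/def2-SVP to M06-2X/6-311+G(d,p)//B3LYP-D3(BJ)/def2-SVP raises the barrier, counted from the reactant at its lowest located minimum, by 3.1 kcal/mol.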